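`CS[C:8](=[S:1])[O:7][CH2:2]/[CH:9]=[CH:5]/c1cccc(C#N)c1`

A student asks: how does S1 come to be bonded to C5 in this reaction, and how high is the climb on the way there?

Take the reaction as drawn, `CS[C:8](=[S:1])[O:7][CH2:2]/[CH:9]=[CH:5]/c1cccc(C#N)c1>>CS[C:8]([S:1][C@H:5](c1cccc(C#N)c1)[CH:9]=[CH2:2])=[O:7]`: S1-C5 has to form, and O7-C2 has to break. The step drawn here, read from left to right, is a [3,3] rearrangement of an O-allylic thiono compound to the S-allylic thiolo compound, drawn as one step.

Let us read the left side atom by atom. C8 carries the double-bonded sulfur S1, a methylthio group and O7. O7 is joined to the methylene carbon C2, C2 is joined to C9, and C9 is double-bonded to C5, which bears a benzene ring with a cyano group on it.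

Now the right side. S1 still sits on C8 and now holds C5 as well, and O7 is bonded to C8 alone. So C8-O7 rises to a double bond and S1-C8 drops to a single bond. Along the carbon chain, C2-C9 rises to a double bond and C9-C5 drops to a single bond, which leaves C2 as a methylene end and C5 as a stereocentre carrying S1, C9, the ring and a hydrogen. The methylthio group and the cyano group look the same on both sides.

In the calculation the reacting atoms form a ring of six atoms at the transition state, a boat: they lie roughly as in the boat form of cyclohexane, not as in its chair form.

Two conventions are needed for the numbers. Unless the sentence names something else, read every energy as electronic energy at B3LYP-D3(BJ)/def2-SVP in the gas phase and every barrier as measured from the minimum at the reactant end of the path. Also, by bond order is meant the Wiberg bond order in the IAO basis, by charge the IAO charge.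

Now keep your eye on S1-C5 and O7-C2 along the path. 3% into the stretch of the path in which the bonds change, the electronic energy at B3LYP-D3(BJ)/def2-SVP in the gas phase stands at 14.0 kcal/mol above the minimum at the reactant end of the path; S1-C5 is 2.86 Å long (bond order 0.05), O7-C2 is 1.55 Å long (0.80).

Where does the transition state lie? Early or late is judged here by the bond orders: on average the two forming and breaking bonds have come 46% of their way at the transition state (early under 40%, late over 60%), which makes it central; the place on the way, in per cent of the stretch, is a second measure. By the second measure, 35% of the stretch of the path in which the bonds change lies before the transition state.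

Do S1-C5 and O7-C2 change together or one after the other? Along the path S1-C5 lags behind O7-C2. Along the path the bonds change in one stage. Bond by bond, O7-C2 is half changed at 26% of the stretch of the path in which the bonds change, and S1-C5 is half changed at 56% of that stretch. O7-C2 is further along than S1-C5 at the transition state.

How high is the climb? It comes out as a barrier that comes to 24.1 kcal/mol in electronic energy above the minimum at the reactant end of the path at B3LYP-D3(BJ)/def2-SVP in the gas phase. Beside it stands a barrier that comes to 30.5 kcal/mol in electronic energy above the minimum at the reactant end of the path at ωB97M-V/def2-TZVP//B3LYP-D3(BJ)/def2-SVP in the gas phase.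

Look again at S1-C5 and O7-C2: 35% into the stretch of the path in which the bonds change, the electronic energy at B3LYP-D3(BJ)/def2-SVP in the gas phase stands at 24.1 kcal/mol above the minimum at the reactant end of the path; S1-C5 is 2.69 Å long (bond order 0.26), O7-C2 is 2.04 Å long (0.31).

The path goes on beyond the point at 35% of that stretch: the energy there is still 28.3 kcal/mol above the minimum at the product end of the path. The calculation gives a reaction energy of -4.2 kcal/mol in electronic energy between the minima at the two ends of the path at B3LYP-D3(BJ)/def2-SVP in the gas phase.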